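To the forecaster, the first thought on seeing `O=[CH:6][CH2:4][CH2:9][OH:5]` was that the whole fragmentation should happen in a single event. The drawn structures fix what has to change. The aldehyde hydrogen H6 sits on C6, the hydroxyl hydrogen H5 sits on O5, and the two ends of the chain are joined through C4 and C9. On the way to `[CH2:4]=[C:6]=O`, `[H][H]` and `[CH2:9]=[O:5]`, C6-H6 breaks, O5-H5 breaks and C9-C4 breaks, while H5-H6 forms. The atoms H6, C6, C4, C9, O5 and H5 close a ring of six atoms at the transition state.

The forecaster reasoned that the electronic cost would be severe. It reasoned that three sigma bonds would have to be given up against a hydrogen-hydrogen bond that would still be weak at the saddle point. The forecaster thought that the two new pi systems would be only partly developed there. It judged that the carbonyl group on C6 and the oxygen O5 could help somewhat, but it expected no special stabilisation of the six-atom ring. The forecaster held that extrusions of molecular hydrogen from closed-shell molecules would carry very high barriers as a class. It also expected the reaction to be strongly uphill, since three fragments would replace one molecule. From an uphill reaction the forecaster inferred a late transition state. It expected the carbon-carbon bond to be stretched past the midpoint of its breaking, and it expected the two hydrogens to stand only a little beyond the separation of a finished bond.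

The geometry comes before the energy. At the reactant end the calculation gives a C9-C4 distance of 1.54 Å at the reactant end of the path and an O5-H5 distance of 0.96 Å. The saddle point shows lengths of 0.90 Å for H5-H6 and 1.72 Å for C6-H6 and 2.07 Å for C9-C4 and 1.41 Å for O5-H5 at the transition state. For the hydrogen molecule the calculation gives an H5-H6 distance of 0.76 Å at the product end of the path.

How far has each bond changed at that point? In what follows, by bond order is meant the Wiberg bond order in the IAO basis, by charge the IAO charge, at B3LYP-D3(BJ)/def2-SVP. According to the calculation, C6-H6 stands at 74% of its change in bond order at the transition state, and C9-C4 stands at 56% of its change in bond order. For the two bonds of H5, O5-H5 stands at 70% of its change in bond order, and H5-H6 stands at 60% of its change in bond order. The calculation finds that on average the four forming and breaking bonds stand at 65% of their change in bond order. It also gives a synchronicity of 0.93 at the transition state, and along the path the bonds change in one stage. The polarity of the two hydrogens can be read from the charges: the calculation gives H6 with a charge of -0.12 e at the transition state and H5 with a charge of 0.16 e.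

Now the energies can be taken up. As a convention, what follows is electronic energy at ωB97M-V/def2-TZVP on geometries from B3LYP-D3(BJ)/def2-SVP in the gas phase wherever nothing else is named, with each barrier counted from the minimum at the reactant end of the path. The calculation finds that the same saddle point gives a barrier in electronic energy above the minimum at the reactant end of the path in the gas phase of 76.1 kcal/mol at B3LYP-D3(BJ)/def2-SVP, 85.5 kcal/mol at M06-2X/def2-TZVP and 85.2 kcal/mol at ωB97M-V/def2-TZVP. For the whole step it gives a reaction energy of 46.7 kcal/mol in electronic energy between the minima at the two ends of the path at ωB97M-V/def2-TZVP//B3LYP-D3(BJ)/def2-SVP in the gas phase.

The guesses can now be taken in turn. On the height of the saddle point: the blind forecast of 70.0 kcal/mol for the barrier in electronic energy above the minimum at the reactant end of the path at ωB97M-V/def2-TZVP//B3LYP-D3(BJ)/def2-SVP in the gas phase came out 15.2 kcal/mol too low. On its place along the path: the blind forecast that the transition state would be late holds: the saddle point is late. On the new bond between the hydrogens: the blind forecast of 1.05 Å for H5-H6 at the transition state came out 0.15 Å too long, which counts as a hit. On the carbon-carbon bond: the forecast of 2.15 Å for C9-C4 came out 0.08 Å too long, which counts as a hit.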